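Study notes, one step, groups to begin with. In `CC(=O)[N-:8][N+:9](C)=[CH2:6]` an acetyl group sits on N8, which bears the formal negative charge. Next to it stands N9, with the formal positive charge, a methyl group and a double bond out to C6, a methylene end with two hydrogens and no other substituent. In `C[C:4]#[C:1]Br` the triple bond joins C1, which carries bromine, and C4, which carries a methyl group. So N8, N9 and C6 make a chain of three atoms with two open ends, and C1 and C4 make a unit of two atoms.

The whole step as drawn: `CC(=O)[N-:8][N+:9](C)=[CH2:6].C[C:4]#[C:1]Br>>CC(=O)[N:8]1[N:9](C)[CH2:6][C:1](Br)=[C:4]1C`.

Now read the right side atom by atom. C6 is joined to C1 and N8 is joined to C4, so C6-C1 and N8-C4 are the two new bonds. C1 and C4 each take one new neighbour, and C6 and N8 each take one too. C6-N9 drops to a single bond, and C1-C4 drops to a double bond. The two nitrogens stay joined and nothing leaves: the acetyl group stays on N8, one methyl group stays on N9, bromine stays on C1 and the other methyl group stays on C4. Both formal charges are gone in the drawn product, which is neutral. The four ends can pair in two ways; the drawn product has C6 beside the bromine-bearing carbon, and N8 beside the methyl-bearing C4. The drawn product holds a ring of five atoms, with two neighbouring nitrogens and one carbon-carbon double bond.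

How high is the barrier of this step?

Each number in a solvent rests on single points at the gas-phase geometries, in electronic energy at B3LYP-D3(BJ)/def2-SVP, and is set against the gas phase; the barrier is counted from the complex of the two partners; up to 0.5 kcal/mol counts as about the same. For this step the calculation finds a barrier of 15.0 kcal/mol in the gas phase. Acetonitrile raises the barrier by 0.3 kcal/mol in the conductor-like model and lowers it by 0.4 kcal/mol in SMD: both count as about the same as in the gas phase. Toluene raises the barrier by 0.2 kcal/mol in the conductor-like model and lowers it by 0.6 kcal/mol in SMD: the first counts as about the same as in the gas phase. In the conductor-like model the barrier comes out about the same in acetonitrile and in toluene: 0.1 kcal/mol apart. The charges are IAO charges. The labelled atoms are N8, N9 and C6 in `[CH2:6]=[N+:9](C)[N-:8]C(C)=O` and C1 and C4 in `C[C:4]#[C:1]Br`; at them C6-C1 and N8-C4 form, C6-N9 drops to a single bond and C1-C4 drops to a double bond. The labelled atoms bear 0.16 e less charge, whatever its sign, at the transition state than at the reactant end of the path. Of every 100 steps computed alike whose labelled atoms bear over 0.10 e less charge, signs aside, at the transition state, acetonitrile in the conductor-like model lowers the barrier in 31, leaves it about the same in 36 and raises it in 33: this step is one of the 36 with about the same barrier; in SMD acetonitrile leaves this step's barrier about the same.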